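What did the forecaster have to work with? I take stock. It had the drawn structures, the list of bonds that change, the method and the medium. It had no energy, no length, no bond order.

I look at the same drawing: `[H]/[N:2]=[C:9](\C)[CH2:8]/[C:3](O)=N\C>>C/N=[C:3](/O)[NH:2][C:9](C)=[CH2:8]`. In the reactant C3 is bonded to the methylene carbon C8. C3 also bears a hydroxyl group and a doubly bonded nitrogen with a methyl group. C8 is bonded to C9, and C9 is doubly bonded to N2, which bears a hydrogen. In the product C3 is bonded to N2. I tick off the changes. C3-N2 forms. C8-C3 breaks. C8-C9 rises to a double bond. C9-N2 drops to a single bond. The reacting atoms C3, C8, C9 and N2 make a ring of four at the transition state. One molecule on each side.

Now the forecaster's reasoning. The forecaster pictured a shift of the C3 group from carbon to nitrogen, with C3 expected to be partly bonded to both neighbours at the saddle point. The forecaster reasoned that a four-membered arrangement of this kind would be costly in geometry and poorly allowed electronically, so the barrier should be large. The forecaster thought that C3 would be electrophilic between its oxygen and nitrogen, and that the lone pair on N2 could attack it. The forecaster argued that this addition-like character would bring the barrier below that of a pure hydrocarbon shift, but it reasoned that the small ring would dominate anyway. The forecaster judged that bond making and bond breaking should be roughly balanced, so it expected a central transition state. The forecaster assumed that a carbon-nitrogen bond would be intrinsically the shorter kind, so the forming bond should be somewhat shorter than the breaking one.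

I turn to the calculation. Geometry comes before energy. The saddle point shows lengths of 1.62 Å for C3-N2 and 1.94 Å for C8-C3 at the transition state. I need a convention for the bonding: charges are IAO charges and bond orders are Wiberg bond orders in the IAO basis, at B3LYP-D3(BJ)/def2-SVP on the data set's geometries. The calculation gives a bond order of 0.70 for C3-N2 at the transition state and a bond order of 0.52 for C8-C3. The other two ring bonds show a bond order of 1.18 for C8-C9 and a bond order of 1.60 for C9-N2. On how far each has changed: C3-N2 stands at 65% of its change in bond order, and C8-C3 stands at 46% of its change in bond order. For the pair: on average the two forming and breaking bonds stand at 56% of their change in bond order. The calculation also gives a synchronicity of 0.83 at the transition state. The charges show 0.42 e on C3 at the transition state, -0.44 e on C8 and -0.26 e on N2.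

Now the energies, and I fix the convention: energies are given in electronic energy at B3LYP-D3/TZVP in the gas phase, unless something else is named, and a barrier is counted from the reactant as the data set optimised it on its own. The RGD1 data set reports no path followed from this saddle point at a DFT level; it assigned the saddle point to this reaction with a trained classifier; the energies, at B3LYP-D3/TZVP, are the set's own, and the bond orders and charges are ours, at B3LYP-D3(BJ)/def2-SVP on the set's geometries. The calculation gives a barrier of 64.5 kcal/mol in electronic energy at B3LYP-D3/TZVP in the gas phase (above the reactant as the data set optimised it on its own). Between the two sides it gives a reaction energy of 1.7 kcal/mol in electronic energy at B3LYP-D3/TZVP in the gas phase (between the molecules of the two sides, each as the data set optimised it on its own). For the way back it gives a 62.9 kcal/mol reverse barrier in electronic energy at B3LYP-D3/TZVP in the gas phase (above the product as the data set optimised it on its own).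

I go through the items one at a time. On the barrier: the blind forecast of 44.0 kcal/mol for the barrier in electronic energy at B3LYP-D3/TZVP in the gas phase (above the reactant as the data set optimised it on its own) was 20.5 kcal/mol too low. On the forming bond: the blind forecast of 1.95 Å for C3-N2 at the transition state was 0.33 Å too long. On the breaking bond: the forecast of 2.05 Å for C8-C3 was 0.11 Å too long, which counts as a hit. On the position of the saddle point: the blind forecast that the transition state would be central holds: the saddle point is central.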